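Which bonds, by their atom labels, have to be made and broken in `C/[N+:8]([CH2-:1])=[CH:5]/C#N.CN(C)C(=O)[CH:6]=[CH2:4]>>CN(C)C(=O)[C@@H:6]1[CH2:1][N:8](C)[C@@H:5](C#N)[CH2:4]1`?

The step drawn here, read from left to right, is a 1,3-dipolar cycloaddition of an azomethine ylide to an alkene.

C5-C4 and C1-C6 are the two bonds that are new on the product side, and each joins an atom of one molecule to an atom of the other. C4-C6, drawn double in the alkene, drops to a single bond. The carbon-nitrogen double bond of the ylide, the one at C5, is gone as well and stands as a single bond in the product.

What are the two molecules on the left? The ylide has N8 in its middle, with a formal positive charge. N8 carries a methyl group and C1, a methylene end with a formal negative charge. C5 bears one hydrogen and a cyano group. In the alkene, C4 is a methylene end, and C6 bears one hydrogen and the dimethylamide group, attached through its carbonyl carbon.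

What stands on the right? The product is one neutral molecule built on a five-membered ring of four carbons and one nitrogen. The ring runs N8, C1, C6, C4, C5 and back to N8. C5 and C6 are stereocentres, each drawn with a defined configuration.

By reaction energy is meant the difference between the separate, relaxed molecules of the two sides; only the level of the energy changes: the geometries are those of B3LYP-D3(BJ)/def2-SVP; the energies are electronic, in the gas phase.

At B3LYP-D3(BJ)/def2-SVP this step's reaction energy is -58.6 kcal/mol; at ωB97M-V/def2-TZVP it is -65.6 kcal/mol; the shift is -7.0 kcal/mol.

Within the class, over 449 counted steps, shifts run from -8.5 kcal/mol to -5.0 kcal/mol in eight cases of ten, with a median of -6.9 kcal/mol; among those counted, this step lies inside that span.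

Given a further step of the class, its reaction energy at B3LYP-D3(BJ)/def2-SVP less 6.9 kcal/mol stands for the one at ωB97M-V/def2-TZVP, allowing 1.9 kcal/mol (how far the span above reaches from its median); the margin is on the shift between the two levels alone, not on how accurate either level is.

On this step: -58.6 kcal/mol less 6.9 kcal/mol gives -65.5 kcal/mol; at ωB97M-V/def2-TZVP the calculation gives -65.6 kcal/mol, 0.1 kcal/mol away, inside the margin.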